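`C[C@@H:1]([CH:9]=[CH2:7])[O:2][C:3](C)=[CH2:4]`

Start at C1 in `[CH2:7]=[CH:9][C@H:1](C)[O:2][C:3](=[CH2:4])C`. That carbon holds O2, the alkene carbon C9 and one hydrogen, and its fourth bond goes to a methyl group. What stands on the other side of O2? C3 carries a methyl group of its own and a double bond to the methylene end C4, and all eight members share that part. The alkene end C7 sits on C9. You can read the whole change from one drawing, `C[C@@H:1]([CH:9]=[CH2:7])[O:2][C:3](C)=[CH2:4]>>C/[CH:1]=[CH:9]\[CH2:7][CH2:4][C:3](C)=[O:2]`. Which bonds go, and which come? O2-C1 breaks and C4-C7 forms, and the reacting atoms make a ring of six atoms: C1, O2, C3, C4, C7 and C9. C3-O2 rises to a double bond, and so does C1-C9. C4-C3 drops to a single bond, and so does C9-C7.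

What differs between the members? Just the group on C1, the carbon that gives up O2. Three members put a saturated carbon there: the methyl member, the ethyl member `[CH2:7]=[CH:9][C@@H:1](CC)[O:2][C:3](=[CH2:4])C` and the isopropyl member `[CH2:7]=[CH:9][C@@H:1]([O:2][C:3](=[CH2:4])C)C(C)C`, which is branched at the attached carbon. The trimethylsilyl member `[CH2:7]=[CH:9][C@H:1]([O:2][C:3](=[CH2:4])C)[Si](C)(C)C` binds C1 to silicon, and the chloro member `C=C[C@@H](Cl)OC(=C)C` binds it to chlorine. The remaining three attach a carbon that carries a multiple bond or belongs to a ring: the cyano member `C=C[C@@H](C#N)OC(=C)C`, the methoxycarbonyl member `C=C[C@H](OC(=C)C)C(=O)OC` and the phenyl member `C=C[C@H](OC(=C)C)c1ccccc1`.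

What would you forecast from these drawings alone? The forecaster reasoned that two things would decide the order: how well the group would stabilise the loosening of the carbon-oxygen bond at C1, and what its size would cost it. The forecaster expected that the slender cyano group would give the lowest barrier through conjugation at C1. Phenyl should come next, since it would conjugate strongly and could rotate clear of the ring. The methoxycarbonyl group should come third, and the forecaster judged it a weaker stabiliser of radical character. Methyl should come next as a small group, and trimethylsilyl should stand just behind it because its long bonds would hold its size away from the ring. The forecaster judged that chlorine would withdraw from a carbon gaining positive character and would land behind both. Ethyl should stand behind chlorine through its added size, and isopropyl should give the highest barrier with no electronic help.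

Time for the calculation: unless something else is named, an energy here is an electronic energy at ωB97M-V/def2-TZVP on geometries from B3LYP-D3(BJ)/def2-SVP in the gas phase, and a barrier is counted from the reactant at its lowest located minimum. Where do the eight members land? The blind forecast that the barriers would rise in the order the cyano member, the phenyl member, the methoxycarbonyl member, the methyl member, the trimethylsilyl member, the chloro member, the ethyl member and the isopropyl member does not hold: in rising order of the barrier in electronic energy above the reactant at its lowest located minimum at ωB97M-V/def2-TZVP//B3LYP-D3(BJ)/def2-SVP in the gas phase: the cyano member, 29.8 kcal/mol; the methoxycarbonyl member, 31.9 kcal/mol, and the phenyl member, 32.2 kcal/mol, about the same; the trimethylsilyl member, 33.9 kcal/mol, and the isopropyl member, 34.3 kcal/mol, and the methyl member, 34.3 kcal/mol, and the ethyl member, 34.6 kcal/mol, about the same; the chloro member, 36.9 kcal/mol. How wide is the spread? It comes to a range of 7.1 kcal/mol between the lowest and the highest value of the barrier in electronic energy above the reactant at its lowest located minimum at ωB97M-V/def2-TZVP//B3LYP-D3(BJ)/def2-SVP in the gas phase in the series. Beside it stands a range of 8.9 kcal/mol between the lowest and the highest value of the barrier in electronic energy above the reactant at its lowest located minimum at B3LYP-D3(BJ)/def2-SVP in the gas phase in the series.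

Take the new bond at the saddle point. In rising order of the length of C4-C7 at the transition state: the chloro member, 2.36 Å, and the ethyl member, 2.36 Å, and the methyl member, 2.36 Å, and the isopropyl member, 2.37 Å, and the trimethylsilyl member, 2.39 Å, about the same; the cyano member, 2.44 Å, and the phenyl member, 2.45 Å, and the methoxycarbonyl member, 2.46 Å, about the same. Does the barrier go along with this distance?

Among the eight members, in every pair that differs in both, the lower barrier in electronic energy above the reactant at its lowest located minimum at ωB97M-V/def2-TZVP//B3LYP-D3(BJ)/def2-SVP in the gas phase goes with the longer C4-C7 distance at the transition state; in six further pairs the barrier differs though that distance does not.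

Now turn to how far each bond has come. The bond orders are of Wiberg's kind, in the IAO basis and the charges are IAO charges, at B3LYP-D3(BJ)/def2-SVP. Begin with the cyano member: on average the two forming and breaking bonds stand at 39% of their change in bond order at the transition state of the cyano member, and the transition state of the cyano member is early. Next comes the methoxycarbonyl member: on average the two forming and breaking bonds stand at 39% of their change in bond order at the transition state of the methoxycarbonyl member, and the transition state of the methoxycarbonyl member is early. Which of the two bonds has moved further in the cyano member? O2-C1 is further along than C4-C7 at the transition state of the cyano member, with an O2-C1 distance of 1.88 Å at the transition state of the cyano member. How evenly do the bonds change elsewhere? The phenyl member brings a synchronicity of 0.65 at the transition state of the phenyl member, and the ethyl member brings a synchronicity of 0.73 at the transition state of the ethyl member. And the chloro member? The transition state of the chloro member is central, and on average the two forming and breaking bonds stand at 43% of their change in bond order at the transition state of the chloro member.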